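`CC[C:6]#[N+:5][N-:3]C.c1ccc([C:8]#[CH:2])nc1>>CC[c:6]1[n:5][n:3](C)[cH:2][c:8]1-c1ccccn1`

`CC[C:6]#[N+:5][N-:3]C.O=[N+]([O-])c1ccc([C:8]#[CH:2])cc1>>CC[c:6]1[n:5][n:3](C)[cH:2][c:8]1-c1ccc([N+](=O)[O-])cc1`

The pair shown is made of two reactions of a single class: from left to right as drawn, a 1,3-dipolar cycloaddition of a nitrile imine to an alkyne each time.

The 2-pyridyl member has a 2-pyridyl group on C8, and the 4-nitrophenyl member has a 4-nitrophenyl group on that atom. On the left-hand side of each reaction stand two separate molecules. One, in both members, is the nitrile imine: an ethyl group on C6, C6 triple-bonded to N5, which bears the positive formal charge, and N5 bonded to N3, which bears the negative formal charge and a methyl group. The other is a terminal alkyne, with C8 triple-bonded to C2 and a hydrogen on C2. On the right-hand side stands one molecule, with a five-membered ring of C6, N5, N3, C2 and C8. The bonds present there and absent on the left are C6-C8 and N3-C2, and these two new bonds close the ring. No connection between atoms is gone: C6-N5 and C8-C2, each drawn triple on the left, stand as ring bonds on the right, and the formal charges on N5 and N3 are gone. The changed group sits directly on C8, an atom whose bonds change: on an alkyne carbon at the left, and on the ring carbon bonded to C6 and C2 at the right. In the 2-pyridyl member, the nitrogen of that group lies next to the carbon attached to C8. In the 4-nitrophenyl member, the nitro group stands on the ring carbon opposite the one attached to C8.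

The same structures, those optimised in the gas phase, are used in both media; reaction energies are ranked with their signs, the more negative being the lower, and not ranked at 1.0 kcal/mol or less apart; what is compared throughout is the electronic reaction energy at B3LYP-D3(BJ)/def2-SVP; a reaction energy is, for both members, the difference between the separate, relaxed molecules of the two sides, left-hand side subtracted from right-hand side. The 2-pyridyl member has a reaction energy of -115.6 kcal/mol in the gas phase, the 4-nitrophenyl member one of -112.2 kcal/mol; the two differ by 3.4 kcal/mol, with the 2-pyridyl member the lower. The 2-pyridyl member's reaction energy in a conductor-like polarizable continuum model of toluene amounts to -114.3 kcal/mol, the 4-nitrophenyl member's to -111.8 kcal/mol; the difference comes to 2.5 kcal/mol, and the lower value belongs to the 2-pyridyl member. Subtracting the 2-pyridyl member's reaction energy from the 4-nitrophenyl member's gives the energy of a formal exchange: the 4-nitrophenyl member's reaction forwards, the 2-pyridyl member's backwards. Between the gas phase and the conductor-like model of toluene the shifts in reaction energy are +1.3 kcal/mol for the 2-pyridyl member, +0.4 kcal/mol for the 4-nitrophenyl member; the difference between the two changes by 0.9 kcal/mol, from +3.4 kcal/mol to +2.5 kcal/mol. From 136 reactions of this class 114 pairs were formed and counted: by size, reaction energies shift by 0.8 kcal/mol in the median and differences change by 0.3 kcal/mol; eight in ten differences change by no more than 0.7 kcal/mol; a lower member can be named in the gas phase in 87 pairs: in the conductor-like model of toluene the same member is lower in 83, the other in none, and the call is too close in 4; this pair is part of that count. Looking ahead to the next pair of this class, take the difference as it stands in the gas phase and use that value in the conductor-like model of toluene: eight pairs out of ten stay within 0.7 kcal/mol; the ranking is kept in 83 of 87 ranked pairs; one reaction energy alone shifts by 0.8 kcal/mol in the median, at least double the 0.3 kcal/mol of a difference; whether the continuum model is right in itself, these counts do not say. This pair: a change of 0.9 kcal/mol in the difference, outside the 0.7 kcal/mol that covers eight pairs in ten; the ranking is the same both times: the 2-pyridyl member lies lower in the gas phase and in the conductor-like model of toluene.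

How often such an estimate holds was counted on some computed cases of the class; for further cases it may hold less often.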